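In `CO/[CH:6]=[CH:9]/CCC/[CH:5]=[C:7](\C(F)(F)F)[CH:1]=[CH2:3]>>CO[C@H:6]1[CH2:3][CH:1]=[C:7](C(F)(F)F)[C@H:5]2CCC[C@@H:9]21`, a methoxy group sits on C6 and a trifluoromethyl group sits on C7, while a chain of three methylene groups links C9 to C5. C6 and C9 are the two carbons of a double bond, and the oxygen on C6 makes this end of the molecule an enol ether. At the other end of the chain lies a diene: C3-C1 and C7-C5 are double bonds, joined through the single bond C1-C7. C3 is the methylene end of the diene, C1 bears a hydrogen, C7 bears the trifluoromethyl group, and C5 bears a hydrogen and the chain. As drawn, the methoxy group and the chain lie on opposite sides of C6-C9, and on C7-C5 the chain lies on the same side as the trifluoromethyl group. Diene and enol ether belong to one molecule, so the reaction is an intramolecular Diels-Alder cycloaddition. The termini of the diene are C3 and C5, and those of the enol ether double bond are C6 and C9. The product shows which end meets which: C3-C6 forms, joining the methylene end of the diene to the carbon with the methoxy group, and C5-C9 forms, joining the two carbons that carry the chain. Three double bonds enter and one leaves, and that one is new: C1-C7 rises to a double bond. The product `CO[C@H:6]1[CH2:3][CH:1]=[C:7](C(F)(F)F)[C@H:5]2CCC[C@H:9]12` has a six-membered ring fused to a five-membered ring. The trifluoromethyl group stays on C7, and the methoxy group stays on C6. C5 and C9 are the ring-fusion carbons, and C5, C6 and C9 are stereocentres as drawn. The transition state of this step has the trans shape.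

Energies are electronic, at B3LYP-D3(BJ)/def2-SVP; the barrier is counted from the minimum at the reactant end of the path; each number in a solvent rests on single points at the gas-phase geometries and is set against the gas phase; 0.5 kcal/mol or less counts as about the same. The calculation finds a barrier of 22.3 kcal/mol in the gas phase for this step. In acetonitrile the conductor-like model leaves the barrier unchanged to the tenth of a kcal/mol and SMD lowers it by 0.1 kcal/mol: both count as about the same as in the gas phase. In toluene the conductor-like model leaves the barrier unchanged to the tenth of a kcal/mol and SMD lowers it by 0.1 kcal/mol: both count as about the same as in the gas phase. Between the two solvents in the conductor-like model the barrier differs by 0.0 kcal/mol, which counts as about the same. The charges are IAO charges. The labelled atoms are the six carbons C1, C3, C5, C6, C7 and C9 of the diene and the enol ether double bond as drawn; at them C3-C6 and C5-C9 form, C1-C7 rises to a double bond, and C3-C1, C7-C5 and C6-C9 each drop to a single bond. Signs aside, the labelled atoms bear about as much charge at the transition state as at the reactant end of the path. In every 100 steps computed alike whose labelled atoms bear about as much charge, signs aside, at the transition state, acetonitrile in the conductor-like model lowers the barrier in 47, raises it in 18 and leaves it about the same in 35: this step belongs to the 35 with about the same barrier; in SMD acetonitrile leaves this step's barrier about the same.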